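`CC1(C)C[C@@H:3]2[CH:2]=[N:4][C@H:1]1[N:7]=[N:8]2>>CC1(C)C[CH:3]=[CH:2][N:4]=[CH:1]1.[N:8]#[N:7]`

`C[C@]1(S(C)(=O)=O)C[C@H:3]2[CH:2]=[N:4][C@@H:1]1[N:7]=[N:8]2>>C[C@]1(S(C)(=O)=O)C[CH:3]=[CH:2][N:4]=[CH:1]1.[N:8]#[N:7]`

The two reactions shown share their class: either one, taken from left to right as drawn, is a retro-Diels-Alder loss of dinitrogen from the bridged adduct of an azine and an alkene or allene.

The core is the same in the methyl member and the methylsulfonyl member. On the left-hand side of each stands one bridged bicyclic molecule with bridgehead carbons C1 and C3. Three bridges join these two atoms: C2 and N4, double-bonded to each other; N7 and N8, also double-bonded to each other; and a two-carbon bridge made of a methylene and a quaternary carbon. On the right-hand side stand two molecules: dinitrogen and a six-membered ring with N4 as its one nitrogen. Two bonds are gone, C3-N8 and N7-C1. On the right, N8-N7 is a triple bond, C3-C2 and C1-N4 are double bonds, and N4-C2 drops to a single bond. The one group that changes stands on the quaternary carbon. In the methyl member, that carbon carries two methyl groups; in the methylsulfonyl member, a methylsulfonyl group, bonded through sulfur, takes the place of one of them. On both sides of each reaction, this carbon is bonded directly to C1, next to the changing bonds, and the methylene stands between it and C3.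

A difference of 1.0 kcal/mol or less is too close to call; above that, the lower reaction energy is the more negative or less positive one; what is compared throughout is the electronic reaction energy at B3LYP-D3(BJ)/def2-SVP; one definition serves both members: right-hand side less left-hand side, taken between the separate, relaxed molecules of the two sides; the structures of reactants and products were optimised once, in the gas phase, and both media use them.

In the gas phase the reaction energy of the methyl member is -30.3 kcal/mol and that of the methylsulfonyl member -32.4 kcal/mol: the methylsulfonyl member is lower in reaction energy by 2.1 kcal/mol.

In a conductor-like polarizable continuum model of acetonitrile, -27.6 kcal/mol is computed as the reaction energy of the methyl member, -30.1 kcal/mol as that of the methylsulfonyl member: the methylsulfonyl member is lower in reaction energy by 2.5 kcal/mol.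

Subtracting the methyl member's reaction energy from the methylsulfonyl member's gives the energy of a formal exchange: the methylsulfonyl member's reaction forwards, the methyl member's backwards.

Putting the conductor-like model of acetonitrile in place of the gas phase shifts the methyl member's reaction energy by +2.7 kcal/mol and the methylsulfonyl member's by +2.3 kcal/mol; the difference reads -2.1 kcal/mol in the gas phase and -2.5 kcal/mol in the conductor-like model of acetonitrile and so changes by 0.4 kcal/mol.

Within the class (416 counted pairs from 385 reactions), the median shift of a reaction energy is 2.4 kcal/mol in size, the median change of a difference 0.3 kcal/mol; eight in ten differences change by 0.7 kcal/mol or less; of 191 pairs with a lower member in the gas phase, that member is still the lower in the conductor-like model of acetonitrile in 157, the other one in none, and the call is too close in 34; this pair is one of the pairs counted for the class.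

If a pair is a new one of this class, carry the difference in the gas phase over unchanged; eight times out of ten the difference in the conductor-like model of acetonitrile lies within 0.7 kcal/mol of that; the lower member stays the lower in 157 of 191 pairs that can be ranked; a difference changes by 0.3 kcal/mol in the median, a reaction energy on its own shifts by 2.4 kcal/mol: at least twice as much; agreement between the two settings is counted; the accuracy of the continuum model is a separate matter.

The rule, applied to this pair, misses by 0.4 kcal/mol, within the 0.7 kcal/mol allowed; in the gas phase as in the conductor-like model of acetonitrile, the lower reaction energy belongs to the methylsulfonyl member.

How often such an estimate holds was counted on some computed cases of the class; for further cases it may hold less often.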